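In `Fc1ccccc1[CH2:4][OH:1].CC(C)[CH:8]=[O:6]>>Fc1ccccc1[CH:4]=[O:1].CC(C)[CH2:8][OH:6]`, the bonds to be made are H4-C8 and H1-O6, and the bonds to be broken are H4-C4 and O1-H1. As drawn, from left to right, this step is an uncatalysed transfer of two hydrogens from an alcohol to a carbonyl group.

The alcohol is `[OH:1][CH2:4]c1ccccc1F`, a benzyl alcohol. Its benzene ring carries a fluorine on the ring carbon next door to the one that holds the side chain. That side chain is the reacting end of the molecule: C4 is bonded to the ring, to O1 and to two hydrogens, and H4 is the one of those two that leaves. O1 has two partners, C4 and H1. The other hydrogen on C4 stays where it is, and the fluorine and the ring carry no bond that changes.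

The second molecule is `CC(C)[CH:8]=[O:6]`, a small aldehyde. C8 is its carbonyl carbon: it bears one hydrogen, a double bond to O6, and an isopropyl group, which is a carbon with two methyl groups on it. O6 has C8 as its one neighbour and bears no hydrogen. Every atom in both molecules is neutral as drawn. The two hydrogens end up on different atoms of the aldehyde: H4, taken from carbon, lands on carbon C8, and H1, taken from oxygen, lands on oxygen O6.

What is new on the right is an aldehyde on the fluorinated ring and an alcohol on the isopropyl side. C4-O1 rises to a double bond, leaving C4 with the ring, O1 and one hydrogen. C8-O6 drops to a single bond, leaving C8 with the isopropyl group, O6 and two hydrogens, and O6 now bears the former H1.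

Barriers from the separated molecules, in electronic energy, in the gas phase, on geometries optimised at B3LYP-D3(BJ)/def2-SVP. At B3LYP-D3(BJ)/def2-SVP this step's barrier is 15.7 kcal/mol, at ωB97M-V/def2-TZVP 25.1 kcal/mol: a move by +9.4 kcal/mol. Among the 38 steps of its class computed alike the median move is +9.0 kcal/mol; between +8.6 kcal/mol and +10.0 kcal/mol lie eight of ten: this step lies inside that span. What to allow for on a next step of this class computed alike: 1.0 kcal/mol around the barrier at B3LYP-D3(BJ)/def2-SVP with the class's median added, as in eight of ten or more of these steps. Held against this step: the sum, 24.7 kcal/mol, lies 0.4 kcal/mol from the barrier at ωB97M-V/def2-TZVP, 25.1 kcal/mol: inside the allowance.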